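Which bonds have to be broken and made in `COC(=O)[C:4]1=[C:6](C(C)=O)[C@H:10]2[CH:9]=[CH:3][C@@H:7]1[CH2:1][CH2:8]2>>COC(=O)[c:4]1[c:6](C(C)=O)[cH:10][cH:9][cH:3][cH:7]1.[CH2:1]=[CH2:8]`, and how high is the barrier of this step?

The step drawn here, read from left to right, is a retro-Diels-Alder loss of an alkene from a bicyclooctadiene to an arene.

C10-C8 and C7-C1 have to break, and no bond forms between atoms that are apart in the reactant. The reactant is a bicyclic molecule with two bridgehead carbons, C7 and C10, each bearing one hydrogen. Three bridges join them: the methylene carbons C1 and C8, the alkene carbons C3 and C9, and the substituted alkene carbons C4 and C6. C7 is bonded to C1, C3 and C4, while C10 is bonded to C8, C9 and C6. Each of the three rings of the bicycle is six-membered. C4 carries the methyl ester group and C6 the acetyl group, on the two ends of the double bond C4-C6. C3 and C9 each carry one hydrogen.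

The bridge of C1 and C8 leaves as ethylene, `[CH2:1]=[CH2:8]`: C1-C8 rises to a double bond, and each methylene end keeps its two hydrogens. The ring of C4, C6, C10, C9, C3 and C7 becomes the arene ring of `COC(=O)[c:4]1[cH:7][cH:3][cH:9][cH:10][c:6]1C(C)=O`. C10-C6, C10-C9, C4-C7 and C7-C3, drawn single in the reactant, gain double-bond character. C6-C4 and C3-C9, drawn double in the reactant, are ring bonds of the arene in the product. C7 and C10 now bear one hydrogen each and no bridge, and the ester and acetyl groups stand on the adjacent ring carbons C4 and C6.

On geometries from B3LYP-D3(BJ)/def2-SVP throughout: electronic energies in the gas phase, with barriers from the reactant at its lowest located minimum. At B3LYP-D3(BJ)/def2-SVP this step's barrier is 28.9 kcal/mol, at ωB97M-V/def2-TZVP 35.3 kcal/mol: a move by +6.4 kcal/mol. Among the 78 steps of its class computed alike the median move is +6.8 kcal/mol; between +6.0 kcal/mol and +8.0 kcal/mol lie eight of ten: this step lies inside that span. What to allow for on a next step of this class computed alike: 1.2 kcal/mol around the barrier at B3LYP-D3(BJ)/def2-SVP with the class's median added, as in eight of ten or more of these steps. On this step itself 28.9 kcal/mol with the median added gives 35.7 kcal/mol, 0.4 kcal/mol from the 35.3 kcal/mol at ωB97M-V/def2-TZVP: within that allowance.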